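`C[C:8]([CH:2]=[CH2:1])=[CH2:5].O=C[C:4](Cl)=[CH2:7]`

What does the barrier do when the methyl group on C8 of the diene is replaced by a bromine?

Let us begin with the drawings. The methyl member starts from the diene `[CH2:1]=[CH:2][C:8](=[CH2:5])C` and the bromo member from the diene `[CH2:1]=[CH:2][C:8](=[CH2:5])Br`. Both meet the same alkene, `[CH2:7]=[C:4](Cl)C=O`, whose C4 carries a chlorine and an aldehyde group. Two new bonds form, C1-C7 and C5-C4, and a six-membered ring closes. Now find the group that varies. It stands on C8, an atom that forms neither new bond. C8 is directly joined to C5, though, and C5 is one end of the new bond to C4. That one group is the whole difference between the two reactions.

You can reason from these structures alone, as a forecaster did. The forecaster reasoned that a methyl group on C8 would push electron density into the diene and strengthen its interaction with the empty orbital of the alkene. The forecaster argued that the inductive pull of a bromine would outweigh the donation from its lone pairs and would leave the diene slightly poorer in electrons. It expected the methyl member to have the lower barrier. The forecaster judged that one group on a central diene carbon would shift the frontier orbitals only modestly, and it expected a small gap.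

What follows is electronic energy at ωB97M-V/def2-TZVP on geometries from B3LYP-D3(BJ)/def2-SVP in the gas phase wherever nothing else is named, with each barrier counted from the separated molecules. The blind forecast that the methyl member would have the lower barrier holds: the barrier in electronic energy above the separated molecules at ωB97M-V/def2-TZVP//B3LYP-D3(BJ)/def2-SVP in the gas phase for the bromo member, 16.4 kcal/mol, is higher than that for the methyl member, 15.1 kcal/mol. On the size of the gap, the blind forecast of 1.5 kcal/mol for the gap by which the methyl member would lie below the other, both barriers taken in electronic energy above the separated molecules at ωB97M-V/def2-TZVP//B3LYP-D3(BJ)/def2-SVP in the gas phase, came out 0.2 kcal/mol too large, which counts as a hit.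

Going from the methyl group to the bromine, the barrier in electronic energy above the separated molecules at ωB97M-V/def2-TZVP//B3LYP-D3(BJ)/def2-SVP in the gas phase of the bromo member lies 1.3 kcal/mol above that of the methyl member. The method behind the geometries has its own barriers: the barrier in electronic energy above the separated molecules at B3LYP-D3(BJ)/def2-SVP in the gas phase for the bromo member, 8.8 kcal/mol, is higher than that for the methyl member, 6.9 kcal/mol.

Now take the two transition states side by side. The bond orders are of Wiberg's kind, in the IAO basis and the charges are IAO charges, at B3LYP-D3(BJ)/def2-SVP. The bond to ask about now is C5-C4, the one beside the changed group. C5-C4 at the transition state of the methyl member, 2.67 Å, is longer than that bond at the transition state of the bromo member, 2.61 Å. For the other forming bond and for the carbons at the ends of both bonds, the two members are about the same in the C1-C7 distance, the charge on C1, the charge on C5, the charge on C7 and the charge on C4, all at the transition state.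

Each member also has its own balance between the two new bonds. At the transition state of the methyl member, C1-C7 is further along than C5-C4, and at the transition state of the bromo member, C1-C7 is further along than C5-C4. As for where on the path these saddle points sit, the transition state is early in both members.

The step ends in the six-membered ring, and there the reaction energy in electronic energy between the separate, relaxed molecules of the two sides at ωB97M-V/def2-TZVP//B3LYP-D3(BJ)/def2-SVP in the gas phase for the methyl member, -49.3 kcal/mol, and that for the bromo member, -49.6 kcal/mol, are about the same.

Does the C5-C4 distance at the transition state go along with the barrier here?

In this pair the lower barrier in electronic energy above the separated molecules at ωB97M-V/def2-TZVP//B3LYP-D3(BJ)/def2-SVP in the gas phase goes with the longer C5-C4 distance at the transition state.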